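`[CH2:8]=[CH:7][CH:9]=[CH2:1].CC(C)[CH:2]=[O:4]>>CC(C)[C@H:2]1[CH2:8][CH:7]=[CH:9][CH2:1][O:4]1`

`N#C/[CH:8]=[CH:7]/[CH:9]=[CH2:1].CC(C)[CH:2]=[O:4]>>CC(C)[C@H:2]1[C@@H:8](C#N)[CH:7]=[CH:9][CH2:1][O:4]1`

Read from left to right, both reactions drawn here are of one class: each is a hetero-Diels-Alder reaction of a diene with a heterodienophile.

One swap separates the two drawings: a hydrogen on C8 of the hydrogen member is a cyano group in the cyano member. Everything else is shared. The hydrogen member's diene is butadiene, the chain C8, C7, C9, C1 with double bonds at both ends; the cyano member's diene is that chain with the cyano group on its end carbon C8. The partner in both is isobutyraldehyde: carbonyl carbon C2 with oxygen O4, and an isopropyl group on C2. Two new bonds form in each reaction: C8-C2 and C1-O4. C2-O4 drops to a single bond, C8-C7 and C9-C1 drop to single bonds, and C7-C9 rises to a double bond. The cyano group therefore sits directly on C8, an atom that gains a bond. Each product is a six-membered ring of O4, C2, C8, C7, C9 and C1, a dihydropyran with its ring double bond at C7-C9 and the isopropyl group on C2. In the cyano member's product, C8 holds the cyano group and is a stereocentre beside C2; in the hydrogen member's product, C8 is a methylene.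

No lower barrier is named where the two lie within 1.0 kcal/mol; the kind of energy and the medium stay the same throughout: electronic energy, in the gas phase; for either member a barrier is the height above the separated molecules; both levels are asked on one set of geometries, optimised at B3LYP-D3(BJ)/def2-SVP.

The hydrogen member comes to a barrier of 29.8 kcal/mol at B3LYP/def2-SVP, the cyano member to one of 31.4 kcal/mol; between the two lies a gap of 1.6 kcal/mol, the hydrogen member being the lower.

At B3LYP-D3(BJ)/def2-SVP one finds a barrier of 21.7 kcal/mol for the hydrogen member and of 21.7 kcal/mol for the cyano member; no gap shows to the tenth: too close to call.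

Between B3LYP/def2-SVP and B3LYP-D3(BJ)/def2-SVP the two barriers move by -8.1 kcal/mol (the hydrogen member) and -9.7 kcal/mol (the cyano member); the gap between the two, counted as the cyano member's barrier less the hydrogen member's, changes from +1.6 kcal/mol to 0.0 kcal/mol, by 1.6 kcal/mol.

With 509 pairs of 516 reactions of this class counted, 7.2 kcal/mol is the median size of a barrier's move and 0.3 kcal/mol that of a gap's; eight of ten gaps move by 0.8 kcal/mol or less; the order that is called at B3LYP/def2-SVP, in 349 pairs, stands at B3LYP-D3(BJ)/def2-SVP in 322, is turned round in 2 and is too close to call in 25; the count holds this pair too.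

When a further pair of the class is taken up, the gap at B3LYP/def2-SVP carries over to B3LYP-D3(BJ)/def2-SVP as it is, within 0.8 kcal/mol in eight cases of ten; against a gap's 0.3 kcal/mol, a barrier's own median move is 7.2 kcal/mol: twice as much or more; these numbers leave aside how near either level comes to the truth.

This pair's gap moves by 1.6 kcal/mol, beyond the 0.8 kcal/mol that eight of ten keep; the hydrogen member has the lower barrier at B3LYP/def2-SVP; at B3LYP-D3(BJ)/def2-SVP the two are too close to call.

How often such an estimate holds was counted on some computed cases of the class; for further cases it may hold less often.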